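Bonds to make and break, read off the labels: `FC(F)(F)/[CH:3]=[CH:2]/[CH:7]=[CH2:5].C1CC1[CH:8]=[O:4]>>FC(F)(F)[C@H:3]1[CH:2]=[CH:7][CH2:5][C@H:8](C2CC2)[O:4]1`. The step drawn here, read from left to right, is a hetero-Diels-Alder reaction of a diene with a heterodienophile. The diene is `[CH2:5]=[CH:7]/[CH:2]=[CH:3]/C(F)(F)F`, a chain of four carbons, C5, C7, C2 and C3. C5 is a terminal methylene, double-bonded to C7. C2 is double-bonded to C3, and C3 carries the trifluoromethyl group and one hydrogen. C7 and C2 carry one hydrogen each and are joined by a single bond. The heterodienophile is `[O:4]=[CH:8]C1CC1`, an aldehyde: C8 is double-bonded to O4 and carries the cyclopropyl group and one hydrogen. Two new bonds form, C5-C8 and C3-O4. C5-C7 drops to a single bond, as do C2-C3 and C8-O4, while C7-C2 rises to a double bond. New in the product `FC(F)(F)[C@H:3]1[CH:2]=[CH:7][CH2:5][C@H:8](C2CC2)[O:4]1` is a six-membered ring with O4 as its one heteroatom. C3 now bears O4 beside its trifluoromethyl group, C8 bears O4 and C5 beside its cyclopropyl group, and both are drawn as stereocentres. The two barriers are taken from the separated molecules; one level serves throughout, B3LYP-D3(BJ)/def2-SVP in the gas phase, for geometries and harmonic frequencies too; in this class two molecules meet at the saddle point. The energy that vibrations keep at absolute zero, the zero-point energy, differs between starting point and saddle point: that difference is added to the electronic barrier. This step's barrier: 26.6 kcal/mol in electronic energy, 28.3 kcal/mol with zero-point energy; the correction is +1.7 kcal/mol. In the 630 steps counted for this class the median correction is +2.0 kcal/mol, four in five from +1.4 kcal/mol to +2.5 kcal/mol; this step's correction lies inside that range. For a further step of the class: its electronic barrier plus 2.0 kcal/mol, margin 0.6 kcal/mol: enough in at least four of five counted steps. 26.6 kcal/mol plus 2.0 kcal/mol makes 28.6 kcal/mol; computed: 28.3 kcal/mol; the gap, 0.3 kcal/mol, lies inside the margin. This step's numbers are for its exo transition state.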